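How high is the barrier of the step `C[N+:3](=[CH2:1])[N-:7]C(=O)C(F)(F)F.C[C:4]#[C:2]CO>>C[N:3]1[CH2:1][C:2](CO)=[C:4](C)[N:7]1C(=O)C(F)(F)F`, and how far do its numbers differ from one level of theory to the next?

Two bonds have to be made, C1-C2 and N7-C4, and none has to be broken outright. C1 is the methylene carbon on N3, and C2 is the alkyne carbon bearing the hydroxymethyl group. C4 is the alkyne carbon bearing the methyl group, and N7 is the nitrogen that carries the trifluoroacetyl group and the formal negative charge. C1-N3 drops to a single bond, and C2-C4 passes from a triple to a double bond. The two molecules end as one five-membered ring of N3, C1, C2, C4 and N7.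

The step drawn here, read from left to right, is a 1,3-dipolar cycloaddition of an azomethine imine to an alkyne.

The saddle point and the minima on both sides were optimised at B3LYP-D3(BJ)/def2-SVP, and each further level is a single point on those structures. Three questions are open. How high is the saddle point at the level of the optimisation? What do the single points give? How far does each of their barriers stand from the level of the optimisation? For all that comes next, the level is B3LYP-D3(BJ)/def2-SVP in the gas phase, the energies are given in electronic energy and a barrier is counted from the separated molecules, unless something else is named.

The calculation finds a barrier that comes to 3.5 kcal/mol above the separated molecules, in electronic energy at B3LYP-D3(BJ)/def2-SVP in the gas phase. The first single point yields a barrier that comes to 12.9 kcal/mol above the separated molecules, in electronic energy at B3LYP/def2-SVP//B3LYP-D3(BJ)/def2-SVP in the gas phase. The second arrives at a barrier that comes to 6.0 kcal/mol above the separated molecules, in electronic energy at M06-2X/6-31G(d)//B3LYP-D3(BJ)/def2-SVP in the gas phase. The third has a barrier that comes to 6.6 kcal/mol above the separated molecules, in electronic energy at ωB97X-D/def2-SVP//B3LYP-D3(BJ)/def2-SVP in the gas phase. The fourth comes out with a barrier that comes to 9.9 kcal/mol above the separated molecules, in electronic energy at ωB97M-V/def2-TZVP//B3LYP-D3(BJ)/def2-SVP in the gas phase.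

Now the far end of the path, the ring itself. The optimisation level assigns the step a reaction energy of -61.9 kcal/mol between the separate, relaxed molecules of the two sides, in electronic energy at B3LYP-D3(BJ)/def2-SVP in the gas phase. Taken in the order used for the barriers, the single points begin with a reaction energy of -52.3 kcal/mol between the separate, relaxed molecules of the two sides, in electronic energy at B3LYP/def2-SVP//B3LYP-D3(BJ)/def2-SVP in the gas phase. Next stands a reaction energy of -64.6 kcal/mol between the separate, relaxed molecules of the two sides, in electronic energy at M06-2X/6-31G(d)//B3LYP-D3(BJ)/def2-SVP in the gas phase. The third entry is a reaction energy of -68.0 kcal/mol between the separate, relaxed molecules of the two sides, in electronic energy at ωB97X-D/def2-SVP//B3LYP-D3(BJ)/def2-SVP in the gas phase. The series closes with a reaction energy of -59.9 kcal/mol between the separate, relaxed molecules of the two sides, in electronic energy at ωB97M-V/def2-TZVP//B3LYP-D3(BJ)/def2-SVP in the gas phase.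

That leaves the distance of each barrier from the level of the optimisation, again in the same order of levels. For the first single point, with B3LYP-D3(BJ)/def2-SVP as the reference, B3LYP/def2-SVP//B3LYP-D3(BJ)/def2-SVP gives a barrier, counted from the separated molecules, that is 9.4 kcal/mol higher, in electronic energy in the gas phase. For the second, with B3LYP-D3(BJ)/def2-SVP as the reference, M06-2X/6-31G(d)//B3LYP-D3(BJ)/def2-SVP gives a barrier, counted from the separated molecules, that is 2.5 kcal/mol higher, in electronic energy in the gas phase. For the third, with B3LYP-D3(BJ)/def2-SVP as the reference, ωB97X-D/def2-SVP//B3LYP-D3(BJ)/def2-SVP gives a barrier, counted from the separated molecules, that is 3.1 kcal/mol higher, in electronic energy in the gas phase. Finally, with B3LYP-D3(BJ)/def2-SVP as the reference, ωB97M-V/def2-TZVP//B3LYP-D3(BJ)/def2-SVP gives a barrier, counted from the separated molecules, that is 6.4 kcal/mol higher, in electronic energy in the gas phase.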